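`CC(=O)[N-:9]/[N+:6](C)=[N:7]/C.C/[CH:4]=[CH:1]/CC#N>>CC(=O)[N:9]1[N:6](C)[N:7](C)[C@H:1](CC#N)[C@H:4]1C`

`C/[N:7]=[N+:6](\C)[N-:9]C(=O)C(F)(F)F.C/[CH:4]=[CH:1]/CC#N>>C[N:7]1[N:6](C)[N:9](C(=O)C(F)(F)F)[C@@H:4](C)[C@@H:1]1CC#N`

As drawn, from left to right, either reaction is a 1,3-dipolar cycloaddition of an azimine to an alkene.

The acetyl member and the trifluoroacetyl member share one alkene partner, a trans alkene with a methyl group on C4 and, on C1, a methylene carrying a cyano group. They also share the backbone of the azimine, a chain of three nitrogens running N7, N6, N9. N7 carries a methyl group and is double-bonded to N6. N6 carries a second methyl group and the formal positive charge, and N9 carries the formal negative charge.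

The reacting atoms have the same labels in both reactions, and the same changes take place. Two bonds form, N7-C1 and N9-C4. The N7-N6 bond drops to a single bond, the C1-C4 bond drops to a single bond, and no bond breaks.

The one group that is changed is the acyl group on N9. The acetyl member has a methyl group on its carbonyl carbon, and the trifluoroacetyl member has a trifluoromethyl group there. N9 forms a new bond, which puts the carbonyl carbon directly on a reacting atom, with the three fluorines of the trifluoroacetyl member two carbons away from N9.

Each product is a saturated five-membered ring of three nitrogens and two carbons, with the formal charges gone. Its nitrogens carry the two methyl groups and the acyl group, and its carbons carry the methyl group and the cyano-bearing methylene.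

Two barriers that lie 1.0 kcal/mol or less apart count as too close to call; the two barriers have the same kind of zero: the separated molecules; all barriers here are electronic energies in the gas phase; both levels use one set of geometries, optimised at B3LYP-D3(BJ)/def2-SVP. The members are compared by their exo transition states, and the endo ones are left out.

At B3LYP-D3(BJ)/def2-SVP the calculation gives 6.7 kcal/mol for the acetyl member and 7.0 kcal/mol for the trifluoroacetyl member; with 0.3 kcal/mol between the two, the barriers are too close to call.

At B3LYP-D3(BJ)/def2-TZVP the barrier is 13.3 kcal/mol for the acetyl member and 15.1 kcal/mol for the trifluoroacetyl member, a gap of 1.8 kcal/mol with the acetyl member as the lower.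

From B3LYP-D3(BJ)/def2-SVP to B3LYP-D3(BJ)/def2-TZVP the acetyl member's barrier moves by +6.6 kcal/mol and the trifluoroacetyl member's by +8.1 kcal/mol; the gap, the trifluoroacetyl member's barrier less the acetyl member's, goes from +0.3 kcal/mol to +1.8 kcal/mol: a move of 1.5 kcal/mol.

Among 189 counted pairs that 162 reactions of the class form, the median size of a barrier's move is 6.3 kcal/mol, that of a gap's move 0.7 kcal/mol; 1.3 kcal/mol or less is the move of eight gaps in ten; where the gap is called at B3LYP-D3(BJ)/def2-SVP, in 117 pairs, the order holds at B3LYP-D3(BJ)/def2-TZVP in 86, turns in none and is too close to call in 31; this pair is among those counted.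

When a further pair of the class is taken up, carry the gap over from B3LYP-D3(BJ)/def2-SVP to B3LYP-D3(BJ)/def2-TZVP unchanged and allow 1.3 kcal/mol, which covers eight cases of ten; against a gap's 0.7 kcal/mol, a barrier's own median move is 6.3 kcal/mol: twice as much or more; the 1.3 kcal/mol comes from the spread of the gaps' moves and says nothing of the error of either level.

This pair's gap moves by 1.5 kcal/mol, beyond the allowance of 1.3 kcal/mol; the order of the two is too close to call at B3LYP-D3(BJ)/def2-SVP and called at B3LYP-D3(BJ)/def2-TZVP, with the acetyl member the lower.

How often such an estimate holds was counted on some computed cases of the class; for further cases it may hold less often.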